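The bonds to examine in `C1CN(c2ccsc2CC1)C(=O)c1ccc(c([c:2]1)OC[CH:9]=[CH2:1])NC(=O)c1c(cccc1)-c1ccccc1>>[C@@H:9]1([CH2:1])[c:2]2c(c(NC(=O)c3ccccc3-c3ccccc3)ccc2C(N2CCCCc3sccc23)=O)OC1` are C9-C2 and C1-C9. C9-C2 forms. C1-C9, the double bond of the allyl group in the reactant, becomes single in the product. The drawing shows a closure of a five-membered ring by an aryl radical on an allyl group.

Before any energy is asked for, what do the structures themselves say? C2 is the ring carbon drawn with an open valence and no hydrogen. Its two neighbours in the benzene ring carry the allyl ether oxygen on one side and the carbonyl of the tertiary amide on the other. The allyl chain runs from that oxygen through a methylene group to C9, and C1 is the terminal carbon. In the product a ring runs through C2, the oxygen-bearing ring carbon, the oxygen, that methylene group and C9, and C1 stands outside the ring as a methylene group with an open valence.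

A drawing gives no distances, so two questions come next. How close are C2 and C9 in the transition structure, and what has happened there to the double bond? The saddle point has a C9-C2 separation of 2.35 Å in the transition structure, set beside C9-C2 of length 1.53 Å at the path's end. For the double bond, the computed structures give a C1-C9 separation of 1.32 Å in the path's first minimum, a C1-C9 distance of 1.34 Å at the transition state and a C1-C9 distance of 1.48 Å at the path's end.

The energies remain to be known. Here, barriers count from the reactant-side minimum, as gas-phase electronic energy. The origin of both energies and geometries is a neural network potential, OrbMol v2. How high is the climb? The computation returns a 2.3 kcal/mol barrier. And where does the step come out? The computed balance is a reaction energy that comes to -33.0 kcal/mol from the first minimum to the last. One initial conformer stands behind the barrier. The potential approximates ωB97M-V in def2-TZVPD.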